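What can be trusted before any number is on hand? Only the drawing. The reactant `C[C:1](=O)[NH:4]C[C@@H:7](C)[O:6]O` is an open chain. C1 is a carbonyl carbon that bears a methyl group and is bonded to N4, an amide nitrogen carrying one hydrogen. A methylene group links N4 to C7. C7 bears a methyl group and O6, and O6 is the inner oxygen of a hydroperoxide group, with a hydroxyl oxygen on its other side. The products are `C[C:1](=O)[O:6]O` and `C[C@@H:7]1C[NH:4]1`. To get there, C7-N4 forms and C1-O6 forms, while C7-O6 breaks and N4-C1 breaks. In the transition state the reacting atoms C1, N4, C7 and O6 make a ring of four atoms. The second product holds a ring of three atoms, made of nitrogen, the methylene carbon and the methyl-bearing carbon.

What would one expect from this alone? The forecaster reasoned that the lone pair of the amide nitrogen is shared with the carbonyl group, so that N4 should be a poor nucleophile toward C7 and N4-C1 should be reluctant to break. The forecaster judged O6 a reasonable nucleophile toward the carbonyl carbon. It therefore expected O6 to add to C1 at the outset, and it expected N4 to attack C7 only once electron density had been pushed onto it. From that sequence the forecaster pictured one transition state on a path that would run in two stages, addition at the carbonyl and then displacement at C7. The forecaster thought that giving up a stabilised amide and an open chain for a peracid and a small ring should cost energy, and it expected a late transition state for that reason. With the constrained geometry and the lost amide stabilisation, the forecaster expected a barrier above that of ordinary acyl transfers.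

Two conventions have to be fixed before any of this can be tested. For the energies, energies are given in electronic energy at B3LYP-D3(BJ)/def2-SVP in the gas phase, unless something else is named, and a barrier is counted from the minimum at the reactant end of the path. For the bonds, by bond order is meant the Wiberg bond order in the IAO basis.

The first thing to know is where the four atoms stand on the way up, and what that position costs. In the calculation, at 26% of the stretch of the path in which the bonds change the electronic energy at B3LYP-D3(BJ)/def2-SVP in the gas phase is 67.4 kcal/mol above the minimum at the reactant end of the path, with C7-N4 at 2.32 Å (bond order 0.06), C1-O6 at 1.91 Å (0.29), C7-O6 at 2.14 Å (0.59), N4-C1 at 1.41 Å (1.07).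

Where on this stretch does the summit lie? Here the transition state comes at 47% of the stretch of the path in which the bonds change. On its position: the blind forecast that the transition state would be late does not hold: judged by how far the bond changes have come, the transition state is central.

How high is it? The path's own top corresponds to an 85.8 kcal/mol barrier in electronic energy above the minimum at the reactant end of the path at B3LYP-D3(BJ)/def2-SVP in the gas phase. A single-point energy on the same geometry yields an 86.6 kcal/mol barrier in electronic energy above the minimum at the reactant end of the path at ωB97M-V/def2-TZVP//B3LYP-D3(BJ)/def2-SVP in the gas phase. As for the height, the blind forecast of 44.0 kcal/mol for the barrier in electronic energy above the minimum at the reactant end of the path at B3LYP-D3(BJ)/def2-SVP in the gas phase was 41.8 kcal/mol too low.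

Which of the bonds at the carbonyl carbon moves ahead of the other? The blind forecast that C1-O6 would change before N4-C1 along the path holds: along the path N4-C1 lags behind C1-O6. The carbon-oxygen bond at C7 can be set against the amide bond as well: along the path N4-C1 lags behind C7-O6.

Does the sequence split the path into separate parts? The blind forecast that the path would run in two stages does not hold: the path has a single stage.

What remains to be checked is the product end: whether the small ring is closed, whether the peracid oxygen sits on C1, and what is left of the amide bond. Close to the end of the stretch, at 99% of the stretch of the path in which the bonds change the electronic energy at B3LYP-D3(BJ)/def2-SVP in the gas phase is 45.0 kcal/mol above the minimum at the reactant end of the path, with C7-N4 at 1.46 Å (bond order 0.96), C1-O6 at 1.38 Å (1.01), C7-O6 at 2.90 Å (0.00), N4-C1 at 2.18 Å (0.17).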